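`CC(C)/[CH:9]=[N+:8](/C)[CH2-:2].Cl[C:4]#[CH:6]>>CC(C)[C@H:9]1[N:8](C)[CH2:2][C:4](Cl)=[CH:6]1`

`CC(C)/[CH:9]=[N+:8](/C)[CH2-:2].OC[C:4]#[CH:6]>>CC(C)[C@H:9]1[N:8](C)[CH2:2][C:4](CO)=[CH:6]1`

The two reactions shown share their class: either one, taken from left to right as drawn, is a 1,3-dipolar cycloaddition of an azomethine ylide to an alkyne.

The chloro member and the hydroxymethyl member have the same azomethine ylide on the left-hand side: C9 carries an isopropyl group and one hydrogen and is doubly bonded to N8, which carries a methyl group and a positive charge, and N8 is also bonded to C2, a methylene end with a negative charge. The other molecule on that side is a terminal alkyne with the triple bond C6-C4 and one hydrogen on C6. The right-hand side of each member is one neutral molecule with a ring of five atoms: C9, N8, C2, C4 and C6. Two new bonds form, C9-C6 and C2-C4, and no bond between two atoms is gone. C9-N8 drops to a single bond, and C6-C4 drops to a double bond. The one group that is changed stands on C4: a chlorine atom in the chloro member, and in the hydroxymethyl member a hydroxymethyl group, joined through its methylene carbon, which bears the oxygen. On the left-hand side C4 is an alkyne carbon; on the right-hand side it is a ring carbon bonded to C2. On both sides the group therefore sits directly on an atom whose bonds change.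

The four reaction energies are electronic energies, computed for the gas phase; the structures of reactants and products were optimised once, at B3LYP-D3(BJ)/def2-SVP, and both levels use them; two reaction energies within 1.0 kcal/mol of each other are too close to call; otherwise the more negative one is named as the lower; both reaction energies are defined alike: the difference between the separate, relaxed molecules of the two sides, with the left-hand side subtracted. At B3LYP-D3(BJ)/def2-SVP, -94.0 kcal/mol is computed as the reaction energy of the chloro member, -88.2 kcal/mol as that of the hydroxymethyl member; the difference comes to 5.8 kcal/mol, and the lower value belongs to the chloro member. At B3LYP-D3(BJ)/def2-TZVP the reaction energy of the chloro member is -86.2 kcal/mol and that of the hydroxymethyl member -79.1 kcal/mol; the difference comes to 7.1 kcal/mol, and the lower value belongs to the chloro member. Run the hydroxymethyl member's reaction forwards and the chloro member's backwards, on paper: the energy of that exchange is the hydroxymethyl member's reaction energy less the chloro member's. As the level changes, the chloro member's reaction energy shifts by +7.8 kcal/mol, the hydroxymethyl member's by +9.1 kcal/mol; with its sign, the difference is +5.8 kcal/mol before and +7.1 kcal/mol after the change, 1.3 kcal/mol apart. From 582 reactions of this class 876 pairs were formed and counted: a reaction energy shifts by 7.4 kcal/mol in the median, a difference by 0.4 kcal/mol (sizes only); eight in ten differences change by 0.9 kcal/mol at most; ranking is possible at B3LYP-D3(BJ)/def2-SVP for 763 pairs: at B3LYP-D3(BJ)/def2-TZVP the ranking comes out the same in 738, opposite in none, too close to call in 25; the pairs counted for the class include this pair. Looking ahead to the next pair of this class, the difference at B3LYP-D3(BJ)/def2-SVP is kept as the estimate at B3LYP-D3(BJ)/def2-TZVP, with 0.9 kcal/mol either way covering eight cases out of ten; the lower member stays the lower in 738 of 763 pairs that can be ranked; single reaction energies are shifted at least twice as much, 7.4 kcal/mol against 0.4 kcal/mol in the median; agreement between the two settings is counted; the accuracy of either level is a separate matter. Carried over unchanged, this pair's difference would be off by 1.3 kcal/mol, outside the 0.9 kcal/mol allowed; and the chloro member keeps the lower reaction energy from B3LYP-D3(BJ)/def2-SVP to B3LYP-D3(BJ)/def2-TZVP.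

How often such an estimate holds was counted on some computed cases of the class; for further cases it may hold less often.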